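In the reactant `N[C:7](N)=[CH:5][C:9](=O)[CH3:8]` the methyl carbon C8 sits on the acyl carbon C9, which also carries the carbonyl oxygen. C9 is joined to C5, a carbon with one hydrogen, and C5 is double-bonded to C7, which bears two amino groups. In the product `N[C:7](N)([CH:5]=[C:9]=O)[CH3:8]` the methyl group stands on C7, and C5, C9 and the oxygen make up a ketene unit.

Which bonds must change? C8-C9 breaks and C8-C7 forms. C7-C5 drops to a single bond, and C9-C5 rises to a double bond. No hydrogen moves. At the transition state the reacting atoms C8, C9, C5 and C7 form a ring of four atoms.

What would one expect from the structures alone? The forecaster reasoned that a methyl group shifting across three carbons is a rearrangement that orbital symmetry disfavours, and that the methyl group has neither a pi system nor a lone pair of its own to ease the passage. It reasoned that the migrating carbon would be weakly bound while it bridges, so the barrier should be very high. The forecaster thought that the two amino groups stabilise the reactant through conjugation, and that this conjugation would be destroyed once C7 becomes saturated. The forecaster concluded that the step would be endothermic and that the transition state should therefore be late. The old bond of the methyl group was expected to stretch before the new one forms. The forecaster pictured a single transition state with no intermediate, so the path should run in one stage.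

Two conventions are needed for the walk along the path. For the energies, the level is B3LYP-D3(BJ)/def2-SVP in the gas phase and the energies are given in electronic energy, unless something else is named; a barrier is counted from the minimum at the reactant end of the path. For the bonds, bond orders are Wiberg bond orders in the IAO basis.

Where does the methyl carbon stand on the reactant side of the summit? The thing to watch is its distance to each of its two partners: at 27% of the stretch of the path in which the bonds change the electronic energy at B3LYP-D3(BJ)/def2-SVP in the gas phase is 58.4 kcal/mol above the minimum at the reactant end of the path, with C8-C7 at 2.41 Å (bond order 0.08), C8-C9 at 1.94 Å (0.66).

How high is the summit? The path passes over a barrier in electronic energy above the minimum at the reactant end of the path at B3LYP-D3(BJ)/def2-SVP in the gas phase that comes to 67.0 kcal/mol. A single-point energy on the same geometries yields a barrier in electronic energy above the minimum at the reactant end of the path at ωB97M-V/def2-TZVP//B3LYP-D3(BJ)/def2-SVP in the gas phase that comes to 68.6 kcal/mol. On the height, the blind forecast of 72.0 kcal/mol for the barrier in electronic energy above the minimum at the reactant end of the path at B3LYP-D3(BJ)/def2-SVP in the gas phase came out 5.0 kcal/mol too high.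

Where along the bond changes does that summit lie? The transition state lies at 51% of the stretch of the path in which the bonds change. As to its position, the blind forecast that the transition state would be late does not hold: judged by how far the bond changes have come, the transition state is central.

On the product side the same two distances are the ones to look at again: at 75% of the stretch of the path in which the bonds change the electronic energy at B3LYP-D3(BJ)/def2-SVP in the gas phase is 58.1 kcal/mol above the minimum at the reactant end of the path, with C8-C7 at 2.00 Å (bond order 0.69), C8-C9 at 2.33 Å (0.09).

Is there any further stop on the way? The blind forecast that the path would run in one stage holds: the path has a single stage.

Do the two bonds of the methyl carbon change one after the other? C8-C9 reaches half of its change at 40% of the stretch of the path in which the bonds change, and C8-C7 reaches half of its change at 60% of that stretch. Concerning the sequence: the blind forecast that C8-C9 would change before C8-C7 along the path has the numbers leaning in its favour: they put C8-C9 ahead, though not by enough on every measure for a firm call.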